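Let us write the step on the board: `C(N(C)CC=C)(c1c[n:8]c2n(CCC#CC)ncc2c1N)=O.C[CH2:9][Br:3]>>C(CN(C(=O)c1c[n+:8]([CH2:9]C)c2n(ncc2c1N)CCC#CC)C)=C.[Br-:3]`. On the left, N8 is a ring nitrogen with two ring carbons beside it. One carries a single hydrogen, and the other is a fusion carbon shared with the neighbouring ring. N8 itself bears no substituent. The partner's C9 is a methylene carbon that carries a methyl group and Br3. Between the two sides, the bond N8-C9 forms and the bond C9-Br3 breaks. In the product, N8 bears an ethyl group and a formal positive charge, and Br3 stands alone as a bromide anion.

In kind, the step is a halide displacement at carbon by a pyridine-type ring nitrogen.

How high is the saddle point between these two sides? Does that number stay put when we change the kind of energy, or when we change the zero?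

For this board, counting starts at the separated molecules, with gas-phase electronic energy, unless said otherwise. Energies and structures are those of OrbMol v2, a neural network potential. On that convention, the step has a 29.3 kcal/mol barrier, in electronic energy, above the isolated molecules. The barrier is that of one initial conformer.

Now we change the kind of energy. The treatment of low modes after Grimme gives each vibration an entropy between that of a harmonic oscillator and that of a free rotor, closer to the rotor the softer the vibration, while zero-point energy and enthalpy stay harmonic. With that treatment, the calculation places the step at a 43.1 kcal/mol barrier, in free energy (Grimme's treatment of low modes, at 298 K and 1 atm), above the separated molecules. On the scale of free energy, the barrier from the separated molecules lies 13.8 kcal/mol above its value in electronic energy.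

Next comes the zero. With two partners there are two on offer: the molecules apart, and the pair that they form. What does the second one do to the number? In the calculation, the step now has a 34.1 kcal/mol barrier, in electronic energy, above the two partners' complex. Counting from the partners' complex instead of the isolated molecules adds 4.8 kcal/mol to the electronic barrier. Its free-energy counterpart is a 35.6 kcal/mol barrier, in free energy, above the complex of the two partners. The potential stands in for ωB97M-V with def2-TZVPD.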